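Note to self, on one aryl shift. The forecaster could see the two structures, the bonds that change, the level and the medium, and it could see no number of the calculation.

The step as drawn: `Fc1ccccc1/[N:3]=[CH:2]/[O:6][c:9]1ccccc1>>Fc1ccccc1[N:3]([CH:2]=[O:6])[c:9]1ccccc1`. The step drawn here, read from left to right, is a Chapman rearrangement.

Reading the left side: N3 carries the fluorinated ring and is double-bonded to C2. C2 keeps its hydrogen and carries O6, and O6 holds the phenyl ring through C9. Reading the right side: C9 sits on N3, so N3 carries both rings, and C2 is double-bonded to O6. The fluorine stands ortho to N3 on its ring, on both sides of the arrow. Four changes matter here: C9-N3 forms, C9-O6 breaks, O6-C2 rises to a double bond and C2-N3 drops to a single bond.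

Now the blind reasoning. The forecaster pictured the lone pair of N3 attacking the ipso carbon C9, with O6 as the leaving group. It expected C2, N3, C9 and O6 to come into one tight arrangement, with both partial bonds long and bent. The forecaster reasoned that negative charge on O6 would be stabilized as O6 became the amide carbonyl oxygen, giving a strong pull toward the product. The forecaster argued that the migrating ring had no withdrawing substituent to help the ipso addition. It reasoned that the ortho fluorine would slightly weaken N3 as a nucleophile. The forecaster concluded that the ring's lack of help and the bent geometry would set the height of the barrier. For the transition state, the two partial bonds were expected to be of similar length, with C9-N3 a little the longer. The forecaster reasoned that the pull toward the product would shift the saddle toward the reactant side. The forecaster concluded that the transition state would be central, since the bond exchange should be synchronous.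

Over to the calculation. What does the path look like? The path has a single stage.

Next, the height of the climb. Energies are given in free energy (low modes after Grimme, 1 M) at ωB97M-V/def2-TZVP//B3LYP-D3(BJ)/def2-SVP in the gas phase, unless something else is named, and a barrier is counted from the minimum at the reactant end of the path. The calculation gives a barrier of 43.5 kcal/mol in free energy (low modes after Grimme, 1 M) above the minimum at the reactant end of the path at ωB97M-V/def2-TZVP//B3LYP-D3(BJ)/def2-SVP in the gas phase. The blind forecast of 40.0 kcal/mol for the barrier in free energy (low modes after Grimme, 1 M) above the minimum at the reactant end of the path at ωB97M-V/def2-TZVP//B3LYP-D3(BJ)/def2-SVP in the gas phase came out 3.5 kcal/mol too low.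

Then the geometry. On the oxygen side the optimised structures have C9-O6 at 1.39 Å at the reactant end of the path and C9-O6 at 1.80 Å at the transition state. The forecast of 1.90 Å for C9-O6 came out 0.10 Å too long, which counts as a hit. On the nitrogen side the same path has C9-N3 at 1.43 Å at the product end of the path and C9-N3 at 1.91 Å at the transition state. The forecast of 1.97 Å for C9-N3 came out 0.06 Å too long, which counts as a hit.

On to the electrons: by bond order is meant the Wiberg bond order in the IAO basis, by charge the IAO charge, at B3LYP-D3(BJ)/def2-SVP. The migrating carbon shows 0.19 e on C9 at the reactant end of the path and 0.23 e on C9 at the transition state. The oxygen end shows -0.29 e on O6 at the reactant end of the path and -0.38 e on O6 at the transition state. The nitrogen end shows -0.32 e on N3 at the reactant end of the path and -0.23 e on N3 at the transition state.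

The saddle point has C9-N3 with a bond order of 0.47 and C9-O6 with a bond order of 0.51. Around C2 the computed values are O6-C2 with a bond order of 1.37 and C2-N3 with a bond order of 1.50.

How far along is the exchange? C9-N3 stands at 46% of its change in bond order, and C9-O6 stands at 48% of its change in bond order. On average the two forming and breaking bonds stand at 47% of their change in bond order. At the transition state, C9-O6 and C9-N3 are about equally far along. On the position of the saddle, the blind forecast that the transition state would be central holds: this is a central transition state.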